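Which groups sit on the reacting atoms? You can read them straight off the drawing: `[H]/N=[C:2](\[NH:1]O)[N:5](N)[CH:4]=C>>N=[C:2]=[N:5]N.C=[CH:4][NH:1]O`. The class of this step gathers steps that start from one molecule, drawn from a public data set and recomputed at one level, in each of which, as here, a carbon-nitrogen bond forms, two carbon-nitrogen bonds break and a carbon-nitrogen single bond becomes a double bond. The sorting looks at the changing bonds and at which of them share an atom, at nothing beyond in the molecule; the members hold up to 10 non-hydrogen atoms.

Start at C2. It carries three nitrogens: a nitrogen with one hydrogen, joined by a double bond; N1, joined by a single bond; and N5, also joined by a single bond. What does N1 bear? One hydrogen and a hydroxyl group. N5 has no hydrogen: besides C2 it bears an amino group and C4. C4 is the inner carbon of a vinyl group, with one hydrogen and a double bond to a terminal methylene carbon.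

What has to change? N1-C4 forms, N5-C4 breaks, N1-C2 breaks, and N5-C2 rises to a double bond. At the saddle point the reacting atoms N1, C2, N5 and C4 form a ring of four atoms. And which two molecules leave the step? In one, C2 stands between two double bonds, to N5 and to the other nitrogen, and N5 bears C2 and its amino group. In the other, C4 bears N1, and N1 bears C4, a hydroxyl group and one hydrogen.

Both barriers count from the minimum at the reactant end of the path, at B3LYP-D3(BJ)/def2-SVP in the gas phase, with geometries and harmonic frequencies of that level; in this class one molecule passes through the saddle point. Zero-point energy is what a molecule's vibrations keep at absolute zero; a barrier takes in its change from starting point to saddle point. A correction of -2.6 kcal/mol leads from this step's barrier of 72.6 kcal/mol in electronic energy to 70.0 kcal/mol with zero-point energy. -2.5 kcal/mol is the median correction over 156 of the class's steps, and -3.6 kcal/mol to -1.6 kcal/mol holds four in five of them; the step told here lies inside that range. A margin of 1.1 kcal/mol around the electronic barrier less 2.5 kcal/mol took in at least four in five of these steps: keep it for a further step. What the median correction gives here, 70.1 kcal/mol, misses the computed 70.0 kcal/mol by 0.1 kcal/mol: inside the margin.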